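I start at the reactant end of the path, with the ring intact. The reaction as drawn is `C[Si](C)(C)[C@@:4]1(C)[CH2:3][C:5](=O)[CH2:1]1>>C[Si](C)(C)[C:4](C)=[CH2:1].O=[C:5]=[CH2:3]`. I read the left side atom by atom. The ring has four atoms: C1, C3, C4 and C5. C5 carries the carbonyl oxygen. C1 and C3 are methylene carbons, and each is bonded to C5. Both of them are also bonded to C4. C4 carries a methyl group and a silicon atom with three methyl groups of its own. C4 has no hydrogen on it.

The right side holds two molecules. C4 and C1 stand in `C=C(C)[Si](C)(C)C`, and C3 and C5 stand in `C=C=O`. The step drawn here, read from left to right, is a [2+2] cycloreversion of a cyclobutanone to a ketene and an alkene.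

Now I list the bonds. C3-C4 breaks. C1-C5 breaks. C3-C5 rises to a double bond. C4-C1 rises to a double bond. The carbonyl oxygen stays on C5. The silicon atom and the methyl group stay on C4. C1 keeps its two hydrogens, and so does C3. C3-C4 and C1-C5 share no atom, so the ring splits across two opposite sides. I commit to that reading before I touch any energy.

I need my conventions fixed now. The level here is B3LYP-D3(BJ)/def2-SVP in the gas phase and the kind of energy electronic energy, save where another is named; a barrier is measured from the minimum at the reactant end of the path. Bond orders are Wiberg bond orders in the IAO basis.

The two breaking bonds come next. Do C3-C4 and C1-C5 change together or one after the other? Along the path C1-C5 lags behind C3-C4. Along the path the bonds change in one stage. I take C3-C4 and then C1-C5. C3-C4 is half changed at 42% of the stretch of the path in which the bonds change. C1-C5 is half changed at 67% of that stretch.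

Now I walk the path. I look at C3-C4 and C1-C5 on the climb. 51% into the stretch of the path in which the bonds change, the electronic energy at B3LYP-D3(BJ)/def2-SVP in the gas phase stands at 42.6 kcal/mol above the minimum at the reactant end of the path; C3-C4 is 2.55 Å long (bond order 0.37), C1-C5 is 1.63 Å long (0.77).

Where does the transition state lie? The transition state lies at 57% of the stretch of the path in which the bonds change. How far have the two breaking bonds gone there? At the transition state the two breaking bonds stand, on average, at 51% of their change in bond order; under 40% counts as early and over 60% as late, so it is central; the per cent of the stretch measures something else, the place on the way. How high is the barrier? The calculation gives a 43.0 kcal/mol barrier at B3LYP-D3(BJ)/def2-SVP in the gas phase, in electronic energy, above the minimum at the reactant end of the path. Beside it stands a 49.7 kcal/mol barrier at ωB97M-V/def2-TZVP//B3LYP-D3(BJ)/def2-SVP in the gas phase, in electronic energy, above the minimum at the reactant end of the path.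

I go on to C1-C5 and C3-C4. 75% into the stretch of the path in which the bonds change, the electronic energy at B3LYP-D3(BJ)/def2-SVP in the gas phase stands at 39.5 kcal/mol above the minimum at the reactant end of the path; C3-C4 is 2.77 Å long (bond order 0.08), C1-C5 is 1.98 Å long (0.35). At 75% of that stretch the path is not yet at its end: the energy there lies 19.7 kcal/mol above the minimum at the product end of the path. I note a reaction energy of 19.8 kcal/mol at B3LYP-D3(BJ)/def2-SVP in the gas phase, in electronic energy, between the minima at the two ends of the path.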